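Bonds to make and break, by atom label, read off this step: `CCC(=O)[N:5]=[S@@:3](C)[CH2:2][CH:4]=[C:6](C)C>>CCC(=O)[N:5]([S:3]C)[C:6](C)(C)[CH:4]=[CH2:2]`. As drawn, from left to right, this step is a [2,3] rearrangement of an allyl sulfilimine to an N-allyl sulfenamide. C6-N5 is the new bond and C2-S3 is lost. Along the carbon chain, C6-C4 drops to a single bond and C4-C2 rises to a double bond. Reactant side: S3 is bonded to a methyl group and to C2, and it carries a stereo mark as drawn. Its double bond is to N5, and N5 bears a propanoyl group through the carbonyl carbon. C2 is a methylene carbon attached to C4, a carbon with one hydrogen. C4 is double-bonded to C6, and C6 bears two methyl groups. Product side: N5 has three single bonds, to the carbonyl carbon, to S3 and to C6, with the bond to sulfur drawn single where it was double. S3 has two neighbours, N5 and a methyl group, and no stereo mark. C6 carries N5, C4 and two methyl groups, with no hydrogen on it. C4 and C2 make up a vinyl group on C6, with C2 as its methylene end. One set of geometries, optimised at B3LYP-D3(BJ)/def2-SVP, serves both levels; by reaction energy is meant the difference between the reactant and the product, each at its lowest located minimum; the comparison is of electronic energies in the gas phase. The reaction energy of this step is -12.1 kcal/mol at M06-2X/def2-TZVP, -11.5 kcal/mol at ωB97M-V/def2-TZVP; the shift is +0.6 kcal/mol. Within the class, over 70 counted steps, the median shift is +1.2 kcal/mol, with eight of ten between +0.4 kcal/mol and +1.8 kcal/mol; among those counted, this step lies inside that span. On a further step of the class, the reaction energy at ωB97M-V/def2-TZVP is estimated as the one at M06-2X/def2-TZVP plus 1.2 kcal/mol, give or take 0.8 kcal/mol (how far that span reaches from its median); the margin is on the shift between the two levels alone, not on how accurate either level is; 0.8 kcal/mol of margin on a median of 1.2 kcal/mol is more than half: what carries to a further step is the direction of the shift more than its size. For this step the rule yields -12.1 kcal/mol plus 1.2 kcal/mol, that is -10.9 kcal/mol; the calculation at ωB97M-V/def2-TZVP has -11.5 kcal/mol, a gap of 0.6 kcal/mol, inside the margin; without the median shift the gap is the same, 0.6 kcal/mol.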